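The forecaster had before it two drawn structures and a list of the bonds that change. It had no geometry, no energy and no bond order of the saddle point. The reactant is `C[c:4]1[o:7][cH:1][n:3][cH:5]1`, a five-membered ring that holds O7, C1, N3, C5 and C4, with a methyl group on C4. The product is `C[C:4](=[O:7])[CH:5]1[N:3]=[CH:1]1`, a three-membered ring of C5, N3 and C1, with an acetyl group on C5.

What must happen can be read off the drawings. C1-O7 breaks, and that opens the five-membered ring. C1-C5 forms, and that closes the three-membered ring across N3. O7 stays on C4 and ends as the oxygen of a carbonyl group.

How high would the climb be? The forecaster reasoned that the reactant would give up the stabilisation of its heteroaromatic ring. It reasoned that the product would have to pay for a three-membered ring with a double bond inside it. The new carbonyl group was expected to repay only part of that cost. The forecaster concluded that the barrier should stand above the energy of the product. The methyl group on C4 was expected to change the barrier in neither direction.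

Where would the saddle point lie? The forecaster argued that a product of such high energy should lend its look to the transition state. It therefore expected the new carbon-carbon bond to be substantially made and the carbon-oxygen bond to be largely gone. The forming bond should still be longer than an ordinary single bond, and the breaking bond should be stretched a little beyond it. The forecaster pictured a late transition state.

Now to the calculation, and to the geometry at the start. At the saddle point the reacting atoms form a ring of four atoms, and the optimised structure shows a single imaginary frequency of 810i cm-1. The bond that closes the small ring comes out with C1-C5 at 1.92 Å at the transition state, against C1-C5 at 1.46 Å at the product end of the path. On this distance, the blind forecast of 1.92 Å for C1-C5 at the transition state came out exactly right, which counts as a hit.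

The next question is the bond that opens the old ring. The path starts with C1-O7 at 1.36 Å at the reactant end of the path, and the saddle point has C1-O7 at 2.12 Å at the transition state. The forecast of 2.05 Å for C1-O7 came out 0.07 Å too short, which counts as a hit.

How high is the saddle point? A convention is needed for that: the level is B3LYP-D3(BJ)/def2-SVP in the gas phase and the energies are given in electronic energy, unless something else is named; a barrier is counted from the minimum at the reactant end of the path. The climb from the five-membered ring is found as a barrier of 90.6 kcal/mol in electronic energy above the minimum at the reactant end of the path at B3LYP-D3(BJ)/def2-SVP in the gas phase. For the height, the blind forecast of 58.0 kcal/mol for the barrier in electronic energy above the minimum at the reactant end of the path at B3LYP-D3(BJ)/def2-SVP in the gas phase came out 32.6 kcal/mol too low.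

What remains is how far the two bonds have come at the top. For this, bond orders are Wiberg bond orders in the IAO basis and charges are IAO charges. The saddle point carries a C1-C5 bond order of 0.38 at the transition state and a C1-O7 bond order of 0.26. In terms of progress, C1-C5 has made 38% of its change in bond order, while C1-O7 has made 78% of its change in bond order. As a mean over both, the two forming and breaking bonds have made 58% of their change in bond order on average. Regarding the place of the saddle point on the path, the blind forecast that the transition state would be late does not hold: this is a central transition state.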